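From `O(c1[c:3]([cH:9][cH:7]c(c1)-c1nc(-c2ccncc2)no1)O)C.[CH3:2]>>c1cnccc1-c1nc(C2=CC(OC)=[C:3](O)[C@@H:9]([CH3:2])[CH:7]2)on1` the forecaster reasoned that the methyl radical would add to an unsubstituted ring carbon of the substrate. In kind, the step is an addition of a small carbon radical to a ring carbon of a six-membered aromatic ring. In the drawing C9 carries a hydrogen and stands between C7 and C3, and C3 bears the hydroxyl group. In the product C9 also carries the methyl carbon C2: the C9-C2 bond forms, and C7-C9 and C9-C3 drop to single bonds.

The forecaster expected a clearly exothermic step with an early transition state. It reasoned that the unpaired electron would spread over C3, C7 and the ring carbon para to C9. The forecaster judged that the oxadiazole-bearing carbon would lie on a node of that radical. The oxadiazole should then give little direct stabilization. The hydroxyl group on C3 should give modest stabilization. The methoxy group was thought to matter little. The forecaster assumed that polar effects would be small for a nearly neutral methyl radical. The barrier should therefore stay close to that of methyl addition to a plain benzene ring, perhaps slightly below it. The forecaster reasoned that joining two species at a standard state would cost translational and rotational entropy, and that this cost would come on top of the electronic barrier. The forecaster pictured a transition state with C9 only slightly pyramidalized. It expected the forming bond to remain long, and it judged that nothing in the structures would move that distance from the usual one for methyl addition to an aromatic carbon.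

For the energies that come next, barriers count from the separate molecules, in gas-phase free energy (298 K, 1 atm, Grimme's treatment of low modes). The origin of both energies and geometries is the neural network potential OrbMol v2. The computation shows a barrier of 19.6 kcal/mol. The blind guess of 16.5 kcal/mol for the barrier proved 3.1 kcal/mol too low. The energy balance of the step is a reaction energy of -2.4 kcal/mol between the separated, relaxed molecules of the two sides. The barrier rests on one starting conformer.

The substrate ring holds C7-C9 measuring 1.39 Å at the path's reactant end beside C9-C3 of length 1.38 Å in the path's first minimum. The optimised structures then place the same two ring bonds at C7-C9 measuring 1.41 Å at the saddle and C9-C3 measuring 1.41 Å in the transition state. The product carries C7-C9 at 1.50 Å at the product end of the path, C9-C3 measuring 1.49 Å at the product end and C9-C2 measuring 1.54 Å at the path's product end. That leaves the new bond, with C9-C2 at 2.17 Å in the transition state. The guess of 2.28 Å for C9-C2 ended up 0.11 Å too long. The potential approximates ωB97M-V with def2-TZVPD. One shift fitted to DFT on related steps raised the energy of the separated reactants by four tenths of a kcal/mol.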